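The methyl member: `O=c1o[cH:5][cH:4][cH:2][cH:7]1.C/[CH:1]=[CH:9]/C>>C[C@@H:1]1[C@H:7]2C(=O)O[C@H:5]([CH:4]=[CH:2]2)[C@H:9]1C`

The isopropyl member: `O=c1o[cH:5][cH:4][cH:2][cH:7]1.CC(C)/[CH:1]=[CH:9]/C>>CC(C)[C@@H:1]1[C@H:7]2C(=O)O[C@H:5]([CH:4]=[CH:2]2)[C@H:9]1C`

Taken from left to right as drawn, the one reaction is a Diels-Alder reaction of a 2-pyrone with an alkene and so is the other.

Same in both: the left-hand side holds the pyrone, with C7, C2, C4 and C5 in a row around its ring, C7 next to the carbonyl carbon and C5 next to the ring oxygen. Beside it stands an open-chain alkene with its double bond between C1 and C9 and a methyl group on C9. The right-hand side of each reaction is one molecule, a bicyclic lactone. Two bonds form: C7-C1 and C5-C9. As drawn, nothing breaks outright. C1-C9 drops to a single bond, as do C7-C2 and C4-C5, and C2-C4 rises to a double bond.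

The one changed group is the substituent on C1: a methyl group in the methyl member, an isopropyl group in the isopropyl member. On the left-hand side it stands directly on C1, an alkene carbon bonded to C9 and one of the atoms whose bonds change. On the right-hand side it is on that same atom, now a ring carbon bonded to both C7 and C9.

Only the level changes; the reaction energies stay electronic and in the gas phase; structures are not part of the comparison: reactants and products are those optimised at B3LYP-D3(BJ)/def2-SVP for both levels; a reaction energy is, for both members, the difference between the separate, relaxed molecules of the two sides, left-hand side subtracted from right-hand side; lower means more negative or less positive, and a lower member is named only where the two differ by more than 1.0 kcal/mol.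

The reaction energies at B3LYP/def2-SVP are -15.4 kcal/mol (the methyl member) and -13.5 kcal/mol (the isopropyl member): the methyl member is lower in reaction energy by 1.9 kcal/mol.

At B3LYP-D3(BJ)/def2-SVP the reaction energy of the methyl member is -25.1 kcal/mol and that of the isopropyl member -25.2 kcal/mol, 0.1 kcal/mol from each other: no lower member is named.

The difference, the isopropyl member's reaction energy less the methyl member's, is itself a reaction energy: that of a formal exchange, the isopropyl member's reaction run forwards and the methyl member's run backwards.

From B3LYP/def2-SVP to B3LYP-D3(BJ)/def2-SVP, -9.7 kcal/mol is the shift of the methyl member's reaction energy and -11.7 kcal/mol that of the isopropyl member's; the difference between the two changes by 2.0 kcal/mol, from +1.9 kcal/mol to -0.1 kcal/mol.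

For 178 pairs from 125 reactions of the class, a pair's difference changes by a median of 0.7 kcal/mol, against 9.7 kcal/mol for a reaction energy alone, both as sizes; in eight pairs out of ten the change is 1.2 kcal/mol or less; 131 pairs can be ranked at B3LYP/def2-SVP, and at B3LYP-D3(BJ)/def2-SVP the ranking is unchanged in 112, reversed in none and lost, as too close, in 19; this pair is part of that count.

Given a further pair from this class, the difference at B3LYP-D3(BJ)/def2-SVP can be put equal to the one at B3LYP/def2-SVP, a rule that is off by 1.2 kcal/mol or less eight times out of ten; of the 131 ranked pairs the ranking survives in 112; for a single reaction energy the median shift is 9.7 kcal/mol, two times the difference's 0.7 kcal/mol or more; whether either level is right in itself, these counts do not say.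

Carried over unchanged, this pair's difference would be off by 2.0 kcal/mol, outside the 1.2 kcal/mol allowed; and a ranking is possible at B3LYP/def2-SVP (the methyl member lower) but not at B3LYP-D3(BJ)/def2-SVP.

How often such an estimate holds was counted on some computed cases of the class; for further cases it may hold less often.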